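One bond has to be made and one broken in the step `C/[C:6]([C:7](=[O:9])[C:2](N)=O)=[CH:3]\N>>C[C:6](=[C:7]=[O:9])[CH:3](N)[C:2](N)=O`: C2-C3 forms and C7-C2 breaks. What is called its class here: steps of two public data sets, computed anew, whose bonds form, break and change in order between the same elements and in the same pattern as this one's. The reactant is an open chain of four backbone carbons, C3, C6, C7 and C2, without a ring. C7 is a ketone carbon: it is double-bonded to O9 and singly bonded to C6 and to C2. C2 is the carbon of a primary amide group and carries a doubly bonded oxygen and an amino group beside its bond to C7. C6 bears a methyl group and is double-bonded to C3, and C3 carries one hydrogen and an amino group, so the C6-C3 unit is an enamine attached through C6 to the ketone. The ketone carbon C7 and the amide carbon C2 are neighbours, and the reactant is an alpha-keto amide. C2 and C3 have no bond in the reactant: C7 and C6 lie between them along the chain. The amide group passes across that pair as one unit: C2 keeps its oxygen and its amino group and exchanges C7 for C3 as carbon neighbour. C7-C6 rises to a double bond and C6-C3 drops to a single bond, while C7-O9 is drawn as a double bond on both sides of the arrow. The product is a ketene, with the new chain C6, C7, O9 of cumulated double bonds; C6 bears the methyl group and C3, and C3 is now a saturated carbon bearing hydrogen, the amino group and the amide carbon C2. At the saddle point the reacting atoms C2, C3, C6 and C7 form a ring of four atoms, and O9 lies outside it. Electronic energies in the gas phase, barriers from the minimum at the reactant end of the path; both levels on geometries from B3LYP-D3(BJ)/def2-SVP. -0.5 kcal/mol: by so much this step's barrier moves from B3LYP/def2-SVP, 71.6 kcal/mol, to B3LYP-D3(BJ)/def2-SVP, 71.1 kcal/mol. Of its class 808 steps are computed alike: for them that move has a median of -0.4 kcal/mol, and eight of ten lie between -1.4 kcal/mol and +0.4 kcal/mol: this step lies inside that span. The class's median move, -0.4 kcal/mol, is small: what counts on a next step of this class computed alike is the allowance: the barrier at B3LYP/def2-SVP with the median added came within 1.0 kcal/mol of the barrier at B3LYP-D3(BJ)/def2-SVP in eight of ten or more of these steps. This step's own sum, 71.2 kcal/mol, misses its barrier at B3LYP-D3(BJ)/def2-SVP by 0.1 kcal/mol: within the allowance; without the median added the miss is 0.5 kcal/mol; this step is itself among the 808 steps counted.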